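Look at the reaction as drawn, and keep your eye on the groups at the reacting atoms: `C[C:4]#[N+:9][O-:5].C/[CH:2]=[N:1]/c1ccc(Cl)cc1>>C[C:4]1=[N:9][O:5][C@H:2](C)[N:1]1c1ccc(Cl)cc1`. As drawn, from left to right, this step is a 1,3-dipolar cycloaddition of a nitrile oxide to an imine. What do you have on the left? Two molecules. In the nitrile oxide `C[C:4]#[N+:9][O-:5]`, which is acetonitrile oxide, a methyl group sits on C4, and C4 is joined by a triple bond to N9. N9 bears a formal positive charge, and its other neighbour, O5, bears a formal negative charge. In the imine `C/[CH:2]=[N:1]/c1ccc(Cl)cc1`, C2 carries a methyl group and a hydrogen, and a double bond joins it to N1. N1 carries a phenyl ring with a chlorine para to the nitrogen. What stands on the right? One molecule, `C[C:4]1=[N:9][O:5][C@H:2](C)[N:1]1c1ccc(Cl)cc1`, with a ring of five atoms: C4, N9, O5, C2 and N1. Which bonds are new? Two bonds form: C4-N1 and O5-C2. Which are gone? No pair of atoms comes apart, yet C4-N9, triple on the left, is drawn double on the right, and N1-C2 drops to a single bond. The product is drawn with no formal charges. N1 has three neighbours: C2, C4 and the chlorophenyl ring. C2 holds four different groups, hydrogen, methyl, O5 and N1, and is drawn with one configuration. All energies are electronic energies in the gas phase; both levels are run on one set of geometries, from B3LYP-D3(BJ)/def2-SVP; each reaction energy is taken between the separate, relaxed molecules of the two sides. This step's reaction energy reads -41.0 kcal/mol at M06-2X/def2-TZVP and -43.7 kcal/mol at ωB97M-V/def2-TZVP: the reaction energy shifts by -2.7 kcal/mol. In this class, with 74 steps counted, shifts run from -3.5 kcal/mol to -1.8 kcal/mol in eight cases of ten, with a median of -2.8 kcal/mol; among those counted, this step lies inside that span. As to a further step of the class, the reaction energy at ωB97M-V/def2-TZVP is estimated as the one at M06-2X/def2-TZVP less 2.8 kcal/mol; 1.0 kcal/mol is the margin (how far that span reaches from its median); what the margin covers is the shift's spread among the counted steps, not the error of either level. Applied to this step, the rule turns -41.0 kcal/mol into -43.8 kcal/mol (less 2.8 kcal/mol), where ωB97M-V/def2-TZVP gives -43.7 kcal/mol, a gap of 0.1 kcal/mol, inside the margin.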